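Let us start with what is drawn. The dipole `Clc1cccc([C:6]#[N+:3][O-:4])c1` has C6 attached to a ring that carries a chlorine in the meta position, and O4 bears the formal negative charge next to the positive N3. The alkene `O=C[C:8](Cl)=[CH2:5]` has a bare methylene end at C5, while C8 carries both a chlorine and the aldehyde group. In the step C6-C5 forms and O4-C8 forms, the reacting atoms make a ring of five atoms at the saddle point, and the enal is s-cis. The product is `O=C[C@@]1(Cl)CC(c2cccc(Cl)c2)=NO1`.

Before any number, what would one say from the structures alone? The forecaster reasoned that the aldehyde group should make the addition easier than with a plain alkene. It thought that the chlorine on C8 would help in the same sense, though it expected some resistance to closing a bond at a fully substituted carbon. The chlorine on the aryl ring was expected to matter hardly at all for the barrier. For the reaction energy the forecaster argued that exchanging pi bonds for two new sigma bonds should release a great deal of energy, and it expected the loss of the enal's conjugation to take some of that back.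

Now we need a convention: barriers are counted from the separated molecules; unless something else is named they are given in electronic energy, in the gas phase, at ωB97M-V/def2-TZVP//B3LYP-D3(BJ)/def2-SVP. For our saddle point the calculation gives a barrier of 10.5 kcal/mol in electronic energy above the separated molecules at ωB97M-V/def2-TZVP//B3LYP-D3(BJ)/def2-SVP in the gas phase. On that height, the blind forecast of 13.0 kcal/mol for the barrier in electronic energy above the separated molecules at ωB97M-V/def2-TZVP//B3LYP-D3(BJ)/def2-SVP in the gas phase came out 2.5 kcal/mol too high. The other side of the step comes with a reaction energy of -51.3 kcal/mol in electronic energy between the separate, relaxed molecules of the two sides at ωB97M-V/def2-TZVP//B3LYP-D3(BJ)/def2-SVP in the gas phase. The blind forecast of -41.0 kcal/mol for the reaction energy in electronic energy between the separate, relaxed molecules of the two sides at ωB97M-V/def2-TZVP//B3LYP-D3(BJ)/def2-SVP in the gas phase came out 10.3 kcal/mol too high.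

The same saddle point can be quoted in other kinds of energy, so we walk along them. With the vibrational ground level included, going from electronic energy to electronic energy with zero-point energy at B3LYP-D3(BJ)/def2-SVP in the gas phase moves the barrier, counted from the separated molecules, by 0.8 kcal/mol, which counts as about the same. One kind further, going from electronic energy to enthalpy at B3LYP-D3(BJ)/def2-SVP in the gas phase moves the barrier, counted from the separated molecules, by 0.4 kcal/mol, which counts as about the same. Then comes the free energy, where we find a barrier of 23.8 kcal/mol in free energy (harmonic, 1 atm) above the separated molecules at ωB97M-V/def2-TZVP//B3LYP-D3(BJ)/def2-SVP in the gas phase. The treatment after Grimme lets each vibration's entropy lie between that of a harmonic oscillator and that of a free rotor, closer to the rotor the softer the vibration, while zero-point energy and enthalpy stay harmonic. With it we write down a barrier of 24.9 kcal/mol in free energy (low modes after Grimme, 1 atm) above the separated molecules at ωB97M-V/def2-TZVP//B3LYP-D3(BJ)/def2-SVP in the gas phase. Changing the standard state as well leaves us with a barrier of 23.0 kcal/mol in free energy (low modes after Grimme, 1 M) above the separated molecules at ωB97M-V/def2-TZVP//B3LYP-D3(BJ)/def2-SVP in the gas phase.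

What remains is the starting point of the count. The two partners can form a complex, and from there the optimised structures yield a barrier of 16.3 kcal/mol in electronic energy above the complex of the two partners at ωB97M-V/def2-TZVP//B3LYP-D3(BJ)/def2-SVP in the gas phase. At the level of the geometry, counted from the complex of the two partners the barrier in electronic energy at B3LYP-D3(BJ)/def2-SVP in the gas phase is 8.3 kcal/mol higher than counted from the separated molecules. One caution: in a basis of this size each partner borrows the other's basis functions once the two are close, which lowers the complex and the transition state by a few kcal/mol against the separated molecules (basis-set superposition).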